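The forecaster could see the two structures and which bonds change, and it could see no number from the calculation. The step on the page is `Clc1ccccc1[N:7]=[N+:2]=[N-:5].CO/[CH:4]=[CH:8]/C#N>>CO[C@@H:4]1[N:5]=[N:2][N:7](c2ccccc2Cl)[C@H:8]1C#N`. The step drawn here, read from left to right, is a 1,3-dipolar cycloaddition of an azide to an alkene. Partner A is `[N-:5]=[N+:2]=[N:7]c1ccccc1Cl`, which bears N2, N5 and N7, and partner B is `CO/[CH:4]=[CH:8]/C#N`, which bears C4 and C8.

Reading the drawing is straightforward. In partner A the three nitrogens form a chain running N7, N2, N5, and N7 carries a benzene ring with a chlorine on the ring carbon next to the point of attachment. In partner B the carbons C4 and C8 are joined by a double bond, with the methoxy group on C4 and the cyano group on C8. The bonds N7-C8 and N5-C4 form, so a ring closes. The product has a five-membered ring made of N7, N2, N5, C4 and C8. In the drawing, N7-N2 drops to a single bond and C8-C4 drops to a single bond.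

The forecaster began with the alkene. It reasoned that the methoxy group would push electrons into the double bond and make C8 the nucleophilic carbon. The cyano group on C8 should pull density toward itself. The forecaster mistakenly argued that the two groups would partly cancel in polarizing the double bond, when in fact they polarize it in the same direction. On that mistaken premise, the cancelling should remove some of the polarization that might otherwise speed the addition. The barrier should therefore sit somewhat above that of an alkene carrying only one such group. The forecaster judged that the ortho chlorine would twist the ring and do little to the barrier. From all this the forecaster inferred a figure for the barrier above the complex of the two partners.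

The forecaster then turned to the geometry. It reasoned that electrons moving from the alkene into the azide would gather at C8. It expected the cyano group there to help with the charge rearrangement. On that reasoning N7-C8 should be the shorter of the two new bonds at the transition state. N5-C4 should be the longer one, since the methoxy group on C4 should get in the way and its oxygen lone pair should compete with bond formation. The forecaster concluded that the transition state would be central. It reasoned that both new bonds would still be stretched and that the two carbons would already be partly pyramidal.

Now to the calculation. Energies are given in enthalpy at ωB97M-V/def2-TZVP//B3LYP-D3(BJ)/def2-SVP in the gas phase and a barrier is counted from the complex of the two partners, unless something else is named. Looking first at the two separate partners, the gap from the HOMO of partner A to the LUMO of partner B at B3LYP-D3(BJ)/def2-SVP, 5.4 eV, and the gap from the HOMO of partner B to the LUMO of partner A at B3LYP-D3(BJ)/def2-SVP, 5.6 eV, are about the same. The path has a single stage, and its saddle point has a single imaginary frequency of 433i cm-1. Reaching that saddle point costs a barrier of 27.6 kcal/mol at ωB97M-V/def2-TZVP//B3LYP-D3(BJ)/def2-SVP in the gas phase, in enthalpy, above the complex of the two partners. The blind forecast of 20.0 kcal/mol for the barrier in enthalpy above the complex of the two partners at ωB97M-V/def2-TZVP//B3LYP-D3(BJ)/def2-SVP in the gas phase turned out 7.6 kcal/mol too low. Across the whole step, the calculation has a reaction energy of -15.5 kcal/mol at ωB97M-V/def2-TZVP//B3LYP-D3(BJ)/def2-SVP in the gas phase, in enthalpy, between the minima at the two ends of the path.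

The geometry of the saddle point comes next, one new bond at a time. The optimised structure has N7-C8 at 2.10 Å at the transition state. The forecast of 2.10 Å for N7-C8 turned out exactly right, which counts as a hit. The second new bond appears in the same structure as N5-C4 at 2.01 Å. The forecast of 2.30 Å for N5-C4 turned out 0.29 Å too long. The guess that N7-C8 would be the shorter new bond at the transition state did not hold. The finished ring has N7-C8 at 1.47 Å at the product end of the path and N5-C4 at 1.48 Å.

That leaves the question of where the saddle point lies along the path. Bond orders are Wiberg bond orders in the IAO basis and charges are IAO charges, at B3LYP-D3(BJ)/def2-SVP. The two new bonds carry an N7-C8 bond order of 0.34 at the transition state and an N5-C4 bond order of 0.43. The bonds of the azide chain and the alkene stand at an N7-N2 bond order of 1.39, a C8-C4 bond order of 1.33 and an N5-N2 bond order of 2.02. N7-C8 has covered 36% of the way to its product bond order, and N5-C4 has covered 45% of the way to its product bond order. The two forming bonds have made 41% of their change in bond order on average. The two new bonds also give a synchronicity of 0.89 at the transition state. The blind forecast that the transition state would be central holds: the transition state is central.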